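Notes to self on the step `[CH2:9]=[CH2:10].C[NH:3][C:7]1=[C:2]=[CH:4]1>>C[N:3]=[C:7]=[C:2]=[CH:4][CH2:10][CH3:9]`. Start with what is drawn. The first reactant, `C[NH:3][C:7]1=[C:2]=[CH:4]1`, is a three-membered carbon ring. C7 carries the methylamino group, so N3 with its hydrogen H3 sits directly on the ring. C2 has no substituent and is drawn with a double bond to each ring neighbour. C4 carries one hydrogen. The other reactant, `[CH2:9]=[CH2:10]`, is ethene, two methylene ends, C9 and C10, with nothing else attached.

Now the product, `[CH3:9][CH2:10][CH:4]=[C:2]=[C:7]=[N:3]C`. The ring is gone and an open chain runs from N3 through C7 and C2 to C4. Reading the bonds one by one: C10-C4 forms, C9-H3 forms, N3-H3 breaks, C4-C7 breaks. N3-C7 rises to a double bond, and C10-C9 drops to a single bond. So ethene ends up as the ethyl end of the chain, with H3 handed over from nitrogen to C9.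

All of that happens in the same step, through one saddle point. What does the climb to it cost? And how does the answer depend on the level at which the energy is evaluated?

Convention for these notes: the level is B3LYP-D3(BJ)/def2-SVP in the gas phase and the energies are given in electronic energy, unless something else is named; a barrier is counted from the separated molecules.

With the optimised structures kept as they are, on the geometries optimised at B3LYP-D3(BJ)/def2-SVP, the saddle point's and those of the minima on both sides, the barrier in electronic energy above the separated molecules in the gas phase comes to 43.6 kcal/mol at B3LYP-D3(BJ)/def2-SVP, 49.1 kcal/mol at B3LYP/def2-SVP and 53.0 kcal/mol at ωB97M-V/def2-TZVP.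

Next question: what is the share of the dispersion term in the value at the geometry's own level? Here at B3LYP-D3(BJ)/def2-SVP, in electronic energy, the D3(BJ) dispersion term lowers the barrier, counted from the separated molecules, by 5.4 kcal/mol.

Then the remaining level, taken against the geometry's own: going from B3LYP-D3(BJ)/def2-SVP to ωB97M-V/def2-TZVP//B3LYP-D3(BJ)/def2-SVP, in electronic energy in the gas phase, raises the barrier, counted from the separated molecules, by 9.4 kcal/mol.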